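`CO/[CH:2]=[CH:4]/[CH:3]=[C:1](/F)[CH3:5]`

One bond forms and one breaks: H5-C2 forms and H5-C5 breaks, in `CO/[CH:2]=[CH:4]/[CH:3]=[C:1](/F)[CH3:5]>>CO[CH2:2]/[CH:4]=[CH:3]\[C:1](F)=[CH2:5]`. H5 starts on C5, the methyl carbon on C1, and C1 also bears the fluorine. H5 ends on C2, the carbon that bears the methoxy group at the other end of the chain C5, C1, C3, C4, C2.

What happens to the bonds between those five carbons? C1-C3 drops to a single bond and C4-C2 drops to a single bond. C5-C1 rises to a double bond and C3-C4 rises to a double bond. The step drawn here, read from left to right, is a [1,5]-sigmatropic hydrogen shift.

How high is the saddle point that lies between the two structures? One saddle point can carry several numbers, all correct, and each one has to say what it counts. So a starting convention comes now. What follows is electronic energy at ωB97M-V/def2-TZVP on geometries from B3LYP-D3(BJ)/def2-SVP in the gas phase, with each barrier counted from the reactant at its lowest located minimum, wherever nothing else is named. On that footing, the hydrogen shift has to clear a barrier of 45.2 kcal/mol at ωB97M-V/def2-TZVP//B3LYP-D3(BJ)/def2-SVP in the gas phase, in electronic energy, above the reactant at its lowest located minimum.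

What becomes of this number when the three optimised structures stay as they are and only the energy method is exchanged? With the saddle point and the minima on both sides kept as optimised at B3LYP-D3(BJ)/def2-SVP, the barrier in electronic energy above the reactant at its lowest located minimum in the gas phase comes to 42.2 kcal/mol at B3LYP-D3(BJ)/def2-SVP, 45.4 kcal/mol at M06-2X/6-31G(d), 41.2 kcal/mol at PBE0-D3(BJ)/def2-SVP, 45.1 kcal/mol at ωB97X-D/def2-TZVP and 45.2 kcal/mol at ωB97M-V/def2-TZVP.

How far does each method stand from the one that supplied the geometries? Three comparisons answer this, taken one at a time. First, set against B3LYP-D3(BJ)/def2-SVP, M06-2X/6-31G(d)//B3LYP-D3(BJ)/def2-SVP raises the barrier, counted from the reactant at its lowest located minimum, by 3.2 kcal/mol; both barriers are in electronic energy in the gas phase. Next, set against B3LYP-D3(BJ)/def2-SVP, PBE0-D3(BJ)/def2-SVP//B3LYP-D3(BJ)/def2-SVP moves the barrier, counted from the reactant at its lowest located minimum, by 1.0 kcal/mol: the two values count as about the same; both barriers are in electronic energy in the gas phase. Then, set against B3LYP-D3(BJ)/def2-SVP, ωB97X-D/def2-TZVP//B3LYP-D3(BJ)/def2-SVP raises the barrier, counted from the reactant at its lowest located minimum, by 2.9 kcal/mol; both barriers are in electronic energy in the gas phase.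

That leaves the far side of the saddle point, where C2 carries H5 and C5 has become the methylene end of the chain. Where does the step lead?

The step has a 9.5 kcal/mol reaction energy at B3LYP-D3(BJ)/def2-SVP in the gas phase, in electronic energy, between the minima at the two ends of the path. It also has a 7.9 kcal/mol reaction energy at ωB97M-V/def2-TZVP//B3LYP-D3(BJ)/def2-SVP in the gas phase, in electronic energy, between the minima at the two ends of the path.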